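`C/[N:5]=[N+:4](\C)[N-:3]C(=O)CC#N.Cl[C:9]#[CH:8]>>C[N:5]1[N:4](C)[N:3](C(=O)CC#N)[CH:8]=[C:9]1Cl`

`C/[N:5]=[N+:4](\C)[N-:3]C(=O)CC#N.C[C:9]#[CH:8]>>C[N:5]1[N:4](C)[N:3](C(=O)CC#N)[CH:8]=[C:9]1C`

Taken from left to right as drawn, the one reaction is a 1,3-dipolar cycloaddition of an azimine to an alkyne and so is the other.

One swap separates the two drawings: the chloro member has a chlorine atom on C9, and the methyl member has a methyl group on C9. Left-hand side, each member: two separate molecules. One is the same azimine, a chain of N5, N4 and N3 with a methyl group on N5, a methyl group on N4 and a cyanoacetyl group on N3; N4 is drawn with a formal plus, N3 with a formal minus. The other is a terminal alkyne, with hydrogen on C8 and the swapped group on C9. Right-hand side, each member: one molecule, a five-membered ring of N5, N4, N3, C8 and C9, drawn with no formal charges. For both members, two bonds form: N5-C9 and N3-C8. N5-N4 is double on the left and single on the right. C9-C8 is triple on the left and double on the right. No link between two atoms is gone outright. The swapped group sits directly on C9 on both sides of each reaction, on an atom whose bonds change. In the ring, C9 is the carbon bonded to N5.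

One definition serves both members: right-hand side less left-hand side, taken between the separate, relaxed molecules of the two sides; reactants and products keep their gas-phase structures, and the solvent model is applied to these in a single-point calculation; two reaction energies within 1.0 kcal/mol of each other are too close to call; otherwise the more negative one is named as the lower; what is compared throughout is the electronic reaction energy at B3LYP-D3(BJ)/def2-SVP.

For the reaction energy in the gas phase the calculation returns -66.9 kcal/mol for the chloro member and -62.0 kcal/mol for the methyl member; the difference comes to 4.9 kcal/mol, and the lower value belongs to the chloro member.

The reaction energies in a conductor-like polarizable continuum model of acetonitrile are -62.4 kcal/mol (the chloro member) and -57.0 kcal/mol (the methyl member): the chloro member is lower in reaction energy by 5.4 kcal/mol.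

Run the methyl member's reaction forwards and the chloro member's backwards, on paper: the energy of that exchange is the methyl member's reaction energy less the chloro member's.

The shifts from the gas phase to the conductor-like model of acetonitrile are +4.5 kcal/mol (the chloro member) and +5.0 kcal/mol (the methyl member); the difference reads +4.9 kcal/mol in the gas phase and +5.4 kcal/mol in the conductor-like model of acetonitrile and so changes by 0.5 kcal/mol.

The count for this class covers 570 pairs built from 377 reactions: signs aside, the median is 6.7 kcal/mol for a reaction energy's shift and 1.4 kcal/mol for a difference's change, and 3.1 kcal/mol bounds the change in eight pairs out of ten; a lower member is named in the gas phase in 447 pairs; in the conductor-like model of acetonitrile that member stays lower in 399, gives way in 4, and the call is too close in 44; this pair is part of that count.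

Given a further pair from this class, no correction is applied: the difference in the gas phase is taken over in the conductor-like model of acetonitrile, and eight times out of ten that misses by 3.1 kcal/mol or less; in 399 of the 447 ranked pairs the lower member stays the same; the 1.4 kcal/mol of a difference compares with 6.7 kcal/mol for a reaction energy on its own: at least double; what is measured is the change of medium, not the error of the continuum model.

This pair: a change of 0.5 kcal/mol in the difference, within the 3.1 kcal/mol that covers eight pairs in ten; the chloro member stays the lower member, in the gas phase and in the conductor-like model of acetonitrile.

How often such an estimate holds was counted on some computed cases of the class; for further cases it may hold less often.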